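How high is the barrier for this ring closure, and how far does its number differ from one level of theory to the next?

Start with the drawing, since a good deal can be read from it: `N#CC/[CH:5]=[CH:2]/[CH:6]=[CH:7]/COC[CH:8]=[CH2:1]>>N#CC[C@@H:5]1[CH2:1][C@H:8]2COC[C@@H:7]2[CH:6]=[CH:2]1`. On the left stands an open chain. C5 carries a methylene with the cyano group on it. The bonds C2-C5 and C7-C6 are drawn double, with C6-C2 drawn single between them. C7 carries a methylene, and from there an oxygen and a second methylene lead to C8. C8 is doubly bonded to C1, a methylene end.

Now read across the arrow. Two bonds form: C7-C8 closes one ring and C5-C1 closes the other. C2-C5 drops to a single bond, C7-C6 drops to a single bond, C8-C1 drops to a single bond, and C6-C2 rises to a double bond. The product, `N#CC[C@H]1C=C[C@H]2COC[C@@H]2C1`, holds a six-membered carbon ring fused to a five-membered ring with the oxygen in it. The step drawn here, read from left to right, is an intramolecular Diels-Alder reaction.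

The saddle point and the minima on both sides were optimised at B3LYP-D3(BJ)/def2-SVP, and the ring fusion at the saddle point is trans. Two questions are open now. What does it cost to reach that saddle point, and what does the whole step release? And what becomes of those numbers when other levels are applied to the same structures?

For the numbers that come, unless something else is named, an energy here is an electronic energy at B3LYP-D3(BJ)/def2-SVP in the gas phase and a barrier is counted from the reactant at its lowest located minimum. On the optimised structures the calculation gives a barrier of 22.7 kcal/mol above the reactant at its lowest located minimum, in electronic energy at B3LYP-D3(BJ)/def2-SVP in the gas phase. For the whole step it has a reaction energy of -32.5 kcal/mol between the reactant and the product, each at its lowest located minimum, in electronic energy at B3LYP-D3(BJ)/def2-SVP in the gas phase.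

Take the basis set next, keeping the same functional: B3LYP-D3(BJ)/6-31G(d) is a single point on those geometries. This single point yields a barrier of 22.4 kcal/mol above the reactant at its lowest located minimum, in electronic energy at B3LYP-D3(BJ)/6-31G(d)//B3LYP-D3(BJ)/def2-SVP in the gas phase. Beside it stands a reaction energy of -32.6 kcal/mol between the reactant and the product, each at its lowest located minimum, in electronic energy at B3LYP-D3(BJ)/6-31G(d)//B3LYP-D3(BJ)/def2-SVP in the gas phase. Set against B3LYP-D3(BJ)/def2-SVP, B3LYP-D3(BJ)/6-31G(d)//B3LYP-D3(BJ)/def2-SVP moves the barrier, counted from the reactant at its lowest located minimum, by 0.3 kcal/mol: the two values count as about the same; both barriers are in electronic energy in the gas phase.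

Then exchange the functional on that basis set, which brings us to M06-2X/6-31G(d), again as a single point. Here the saddle point stands at a barrier of 24.8 kcal/mol above the reactant at its lowest located minimum, in electronic energy at M06-2X/6-31G(d)//B3LYP-D3(BJ)/def2-SVP in the gas phase. The step as a whole comes out with a reaction energy of -38.2 kcal/mol between the reactant and the product, each at its lowest located minimum, in electronic energy at M06-2X/6-31G(d)//B3LYP-D3(BJ)/def2-SVP in the gas phase. Set against B3LYP-D3(BJ)/def2-SVP, M06-2X/6-31G(d)//B3LYP-D3(BJ)/def2-SVP raises the barrier, counted from the reactant at its lowest located minimum, by 2.1 kcal/mol; both barriers are in electronic energy in the gas phase.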